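Student: For the step `C[N+:2](=[CH2:5])[C-:9](C(F)(F)F)[C:4](CC#N)=[O:7]>>C[N:2]1[CH2:5][O:7][C:4](CC#N)=[C:9]1C(F)(F)F`, how high is the barrier, and how far does that number differ from one level of theory to the next?

Tutor: Let us begin with the bonds, reading the labels off the drawing. C5-O7 forms, and it is the bond that closes the ring. C4-O7 drops to a single bond. N2-C5 drops to a single bond as well. C9-C4 rises to a double bond. In the product O7 is bonded to both C4 and C5.

Now look at the formal charges as drawn. The reactant carries a positive charge on N2 and a negative charge on C9, and the product carries no formal charge at all. N2 keeps its methyl group, C9 keeps its trifluoromethyl group, and C4 keeps the side chain that ends in the cyano group. The product is a five-membered ring.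

As drawn, from left to right, this step is a ring closure of an acyl azomethine ylide to a 4-oxazoline.

The saddle point and the minima on both sides were optimised at B3LYP-D3(BJ)/def2-SVP, and each further level in this answer is a single point on those geometries.

Some questions are open. How high is the barrier? Where does the product lie in energy relative to the reactant? And how far do these numbers differ when the basis set or the method is exchanged?

Energies are given in electronic energy at B3LYP-D3(BJ)/def2-SVP in the gas phase and a barrier is counted from the reactant at its lowest located minimum, unless something else is named. To reach the saddle point, the reactant has to cross a 5.9 kcal/mol barrier at B3LYP-D3(BJ)/def2-SVP in the gas phase, in electronic energy, above the reactant at its lowest located minimum. Between the two ends of the step lies a -7.8 kcal/mol reaction energy at B3LYP-D3(BJ)/def2-SVP in the gas phase, in electronic energy, between the reactant and the product, each at its lowest located minimum.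

Now take the other levels in order, one change at a time. Begin by keeping the name of the method and exchanging the basis set. What does the step look like then? On those geometries the calculation gives a 4.7 kcal/mol barrier at B3LYP-D3(BJ)/def2-TZVP//B3LYP-D3(BJ)/def2-SVP in the gas phase, in electronic energy, above the reactant at its lowest located minimum. For the two ends of the step it gives a -7.7 kcal/mol reaction energy at B3LYP-D3(BJ)/def2-TZVP//B3LYP-D3(BJ)/def2-SVP in the gas phase, in electronic energy, between the reactant and the product, each at its lowest located minimum. In electronic energy in the gas phase, the change from B3LYP-D3(BJ)/def2-SVP to B3LYP-D3(BJ)/def2-TZVP//B3LYP-D3(BJ)/def2-SVP lowers the barrier, counted from the reactant at its lowest located minimum, by 1.2 kcal/mol.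

Next, go back to the basis set of the geometry and exchange the method. What stands at the saddle point now? The calculation puts the step at a 4.5 kcal/mol barrier at ωB97X-D/def2-SVP//B3LYP-D3(BJ)/def2-SVP in the gas phase, in electronic energy, above the reactant at its lowest located minimum. The two ends of the step come with a -13.2 kcal/mol reaction energy at ωB97X-D/def2-SVP//B3LYP-D3(BJ)/def2-SVP in the gas phase, in electronic energy, between the reactant and the product, each at its lowest located minimum. In electronic energy in the gas phase, the change from B3LYP-D3(BJ)/def2-SVP to ωB97X-D/def2-SVP//B3LYP-D3(BJ)/def2-SVP lowers the barrier, counted from the reactant at its lowest located minimum, by 1.4 kcal/mol.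

Last comes the level that exchanges both the method and the basis set. What are the two numbers there? On the same geometries the step carries a 3.3 kcal/mol barrier at ωB97X-D/def2-TZVP//B3LYP-D3(BJ)/def2-SVP in the gas phase, in electronic energy, above the reactant at its lowest located minimum. Its companion for the two ends of the step is a -13.5 kcal/mol reaction energy at ωB97X-D/def2-TZVP//B3LYP-D3(BJ)/def2-SVP in the gas phase, in electronic energy, between the reactant and the product, each at its lowest located minimum. In electronic energy in the gas phase, the change from B3LYP-D3(BJ)/def2-SVP to ωB97X-D/def2-TZVP//B3LYP-D3(BJ)/def2-SVP lowers the barrier, counted from the reactant at its lowest located minimum, by 2.6 kcal/mol.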